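`C[S@@:8](=[O:7])[C@H:2]1CC[CH2:9]1`

Which of the bonds H9-O7, H9-C9 and C2-S8 are made and which are broken in `C[S@@:8](=[O:7])[C@H:2]1CC[CH2:9]1>>C[S:8][OH:7].C1C[CH:9]=[CH:2]1`? As drawn, from left to right, this step is a sulfoxide syn elimination. H9-O7 forms, while H9-C9 and C2-S8 break, and H9 passes from C9 to O7. In the reactant, S8 carries a methyl group, a double bond to O7 and a single bond to C2. C2 belongs to a four-membered carbon ring and has one hydrogen of its own. C9 is the ring neighbour of C2, a methylene carbon with H9 as one of its two hydrogens. C9-C2 rises to a double bond in the product cyclobutene. The other product is methanesulfenic acid: O7 bears the former H9, and its bond to S8 is drawn single where the reactant has it double. S8 is a stereocentre as drawn in the reactant. Nothing was optimised in a solvent model: the gas-phase geometries are kept, and the energy in such a model is computed on them as they are; each barrier stands above the reactant at its lowest located minimum; the level is B3LYP-D3(BJ)/def2-SVP throughout, and the kind of energy is electronic. In a conductor-like polarizable continuum model of acetonitrile this step's barrier is 30.3 kcal/mol; in the SMD (solvation model based on density) continuum model of acetonitrile it is 29.3 kcal/mol; the shift with the change of model is -1.0 kcal/mol. With 96 steps of this class counted, the median shift of the barrier is -0.8 kcal/mol; eight of ten lie between -1.0 kcal/mol and -0.4 kcal/mol; this step belongs to those counted and lies at the lower edge of that span. Turning to a further step of this class, take 0.8 kcal/mol off its barrier in the conductor-like model of acetonitrile to estimate the one in the SMD model of acetonitrile, plus or minus 0.4 kcal/mol, the span's greatest distance from the median; the margin tells how well the one model's barrier can stand in for the other's, nothing on either model's accuracy. On the present step 30.3 kcal/mol less 0.8 kcal/mol comes out at 29.5 kcal/mol; in the SMD model of acetonitrile the calculation finds 29.3 kcal/mol, a distance of 0.2 kcal/mol, inside the margin; without the 0.8 kcal/mol of the rule the gap is 1.0 kcal/mol. The def2-SVP basis is too small for the bonds of oxidised sulfur. On the same geometries the more reliable ωB97M-V/def2-TZVP puts this step's gas-phase barrier 12.3 kcal/mol higher than B3LYP-D3(BJ)/def2-SVP does.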